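`C[C:1]#[N+:7][CH2-:4].C/[N:2]=[CH:8]/CC(F)(F)F`

Two bonds have to be made, C1-C8 and C4-N2, in the reaction as drawn: `C[C:1]#[N+:7][CH2-:4].C/[N:2]=[CH:8]/CC(F)(F)F>>C[C:1]1=[N:7][CH2:4][N:2](C)[C@@H:8]1CC(F)(F)F`. As drawn, from left to right, this step is a 1,3-dipolar cycloaddition of a nitrile ylide to an imine. The ylide, `C[C:1]#[N+:7][CH2-:4]`, is a short chain: a methyl group on C1, a triple bond from C1 to N7, and C4 as a methylene end on N7. N7 carries the positive charge and C4 the negative one. The imine, `C/[N:2]=[CH:8]/CC(F)(F)F`, has a methyl group on N2, and C8 carries one hydrogen and a methylene that leads to the trifluoromethyl group. The product, `C[C:1]1=[N:7][CH2:4][N:2](C)[C@@H:8]1CC(F)(F)F`, is neutral, with a five-membered ring of C1, N7, C4, N2 and C8. Nothing breaks outright: C8-N2 drops to a single bond, and C1 and N7 are joined by a double bond in place of the triple one. C4 now stands as a methylene between two nitrogens, N7 and N2. N2 ends as an amine nitrogen with three single bonds, to its methyl group, C4 and C8. C8 is now a stereocentre, drawn with one configuration, and bears hydrogen, N2, C1 and the side chain. Reaction energies are differences between the separate, relaxed molecules of the two sides; both levels are run on one set of geometries, from B3LYP-D3(BJ)/def2-SVP; all energies are electronic energies in the gas phase. From B3LYP-D3(BJ)/def2-SVP to ωB97M-V/def2-TZVP this step's reaction energy goes from -62.9 kcal/mol to -67.8 kcal/mol, a shift of -4.9 kcal/mol. In this class, with 45 steps counted, shifts run from -5.6 kcal/mol to -3.9 kcal/mol in eight cases of ten, with a median of -4.8 kcal/mol; this step, one of those counted, lies inside that span. With a further step of this class in hand, take 4.8 kcal/mol off the value at B3LYP-D3(BJ)/def2-SVP, and the result estimates its reaction energy at ωB97M-V/def2-TZVP, usually to within 0.9 kcal/mol, that span's farthest reach from its median; that margin is on the change of level alone. On this step: -62.9 kcal/mol less 4.8 kcal/mol gives -67.7 kcal/mol, against -67.8 kcal/mol at ωB97M-V/def2-TZVP; 0.1 kcal/mol apart, inside the margin.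

How often such an estimate holds was counted on some computed cases of the class; for further cases it may hold less often.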